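`FC(F)(F)c1ccc([N:5]=[N+:6]=[N-:1])cc1.COC[C:3]#[CH:4]`

Two bonds have to be made in this step, N5-C4 and N1-C3, and none is drawn as broken. The azide `[N-:1]=[N+:6]=[N:5]c1ccc(C(F)(F)F)cc1` carries its three nitrogen atoms in a row, N5 attached to the aryl ring that bears the trifluoromethyl group opposite, N6 in the middle with a formal positive charge, and N1 at the open end with a formal negative charge. The alkyne `[CH:4]#[C:3]COC` offers C4, its terminal carbon with one hydrogen, and C3, the carbon that holds the methoxymethyl group. With the labels in place the step reads `FC(F)(F)c1ccc([N:5]=[N+:6]=[N-:1])cc1.COC[C:3]#[CH:4]>>COC[c:3]1[n:1][n:6][n:5](-c2ccc(C(F)(F)F)cc2)[cH:4]1`. N5 joins C4 and N1 joins C3, so a five-membered ring of three nitrogen and two carbon atoms closes in the product `COC[c:3]1[cH:4][n:5](-c2ccc(C(F)(F)F)cc2)[n:6][n:1]1`, with the aryl group on N5 and the methoxymethyl group on C3. The formal charges on N6 and N1 are gone in the product as drawn.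

The saddle point for this ring closure, and the minima on both sides of it, were optimised at B3LYP-D3(BJ)/def2-SVP in the gas phase. Every other level discussed below enters as a single point on those same geometries. What this case can show is therefore limited to one matter. How high is the barrier at the level of the geometries, and what does each of the other two levels make of it?

A convention is needed before any value is quoted: unless something else is named, an energy here is an electronic energy at B3LYP-D3(BJ)/def2-SVP in the gas phase, and a barrier is counted from the separated molecules. At the level of the optimisation itself, the approach of the two molecules to the saddle point costs a 12.6 kcal/mol barrier in electronic energy above the separated molecules at B3LYP-D3(BJ)/def2-SVP in the gas phase. The ring closure then ends with a reaction energy in electronic energy between the separate, relaxed molecules of the two sides at B3LYP-D3(BJ)/def2-SVP in the gas phase that comes to -72.3 kcal/mol.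

The next level keeps the basis set of the optimisation. Here the calculation finds a 16.9 kcal/mol barrier in electronic energy above the separated molecules at ωB97X-D/def2-SVP//B3LYP-D3(BJ)/def2-SVP in the gas phase. As for the shift, going from B3LYP-D3(BJ)/def2-SVP to ωB97X-D/def2-SVP//B3LYP-D3(BJ)/def2-SVP, in electronic energy in the gas phase, raises the barrier, counted from the separated molecules, by 4.3 kcal/mol. For the product side the same single points yield a reaction energy in electronic energy between the separate, relaxed molecules of the two sides at ωB97X-D/def2-SVP//B3LYP-D3(BJ)/def2-SVP in the gas phase that comes to -79.1 kcal/mol.

The remaining level differs from that of the optimisation in both of its parts. Its single points return a 21.3 kcal/mol barrier in electronic energy above the separated molecules at M06-2X/def2-TZVP//B3LYP-D3(BJ)/def2-SVP in the gas phase, and alongside it stands a reaction energy in electronic energy between the separate, relaxed molecules of the two sides at M06-2X/def2-TZVP//B3LYP-D3(BJ)/def2-SVP in the gas phase that comes to -68.8 kcal/mol. Set against the level of the geometries, going from B3LYP-D3(BJ)/def2-SVP to M06-2X/def2-TZVP//B3LYP-D3(BJ)/def2-SVP, in electronic energy in the gas phase, raises the barrier, counted from the separated molecules, by 8.7 kcal/mol.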